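The dimethoxymethyl group in `COC(OC)[C@:11]12[CH:7]=[CH:8][C@H:9]([CH:3]=[CH:10]1)[CH2:1][CH2:4]2` sits on the bridgehead carbon C11, and the central carbon of that group carries two methoxy groups and one hydrogen. The opposite bridgehead, C9, carries a hydrogen. Three two-carbon bridges join C11 to C9. C7 and C8 are linked by a double bond as drawn, C10 and C3 are linked in the same way, and C4 and C1 form a saturated bridge of two methylene carbons. C11 has C7, C10 and C4 as neighbours in the cage, and C9 has C8, C3 and C1.

The reaction as drawn is `COC(OC)[C@:11]12[CH:7]=[CH:8][C@H:9]([CH:3]=[CH:10]1)[CH2:1][CH2:4]2>>COC(OC)[c:11]1[cH:7][cH:8][cH:9][cH:3][cH:10]1.[CH2:1]=[CH2:4]`. As drawn, from left to right, this step is a retro-Diels-Alder loss of an alkene from a bicyclooctadiene to an arene.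

Reading the two sides against each other, C11-C4 and C9-C1 break. C1-C4 rises to a double bond, so the two methylene carbons leave as ethylene, `C=C`. The other six carbons, C11, C7, C8, C9, C3 and C10, stay linked as a ring, and `COC(OC)[c:11]1[cH:7][cH:8][cH:9][cH:3][cH:10]1` carries the dimethoxymethyl group on C11. In that ring C11-C7, C11-C10, C8-C9 and C9-C3 gain double-bond character, while C7-C8 and C3-C10, drawn double in the reactant, give up part of theirs.

What can be worked out from these structures alone? The forecaster reasoned that both breaking bonds should stretch in a single cyclic transition state, and that the path should run in one stage. The forecaster reasoned that the two bonds would have to lengthen before the new ring paid anything back, and that the transition state should lie around the middle of the path. The forecaster thought that forming the arene would pay back the cost of breaking the bonds, and it inferred a value for the barrier from that. The forecaster argued that the two bridgeheads should differ. It reasoned that the carbon substituent on C11 could stabilize radical or positive character at that bridgehead. It concluded that C11-C4 should lengthen ahead of C9-C1.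

The path from the reactant end to the product end now takes over. Unless something else is named, an energy here is an electronic energy at B3LYP-D3(BJ)/def2-SVP in the gas phase, and a barrier is counted from the minimum at the reactant end of the path. The charges are IAO charges and the bond orders are of Wiberg's kind, in the IAO basis.

Where along the path does the saddle point sit? The transition state lies at 43% of the stretch of the path in which the bonds change. The blind forecast that the transition state would be central holds: judged by how far the bond changes have come, the transition state is central.

In that structure, the place to look is the pair of bonds that tie the saturated bridge to the two bridgeheads: 43% into the stretch of the path in which the bonds change, the electronic energy at B3LYP-D3(BJ)/def2-SVP in the gas phase stands at 28.1 kcal/mol above the minimum at the reactant end of the path; C11-C4 is 2.11 Å long (bond order 0.47), C9-C1 is 2.09 Å long (0.49). The climb to this structure is a barrier of 28.1 kcal/mol in electronic energy above the minimum at the reactant end of the path at B3LYP-D3(BJ)/def2-SVP in the gas phase. Beside it stands a barrier of 34.8 kcal/mol in electronic energy above the minimum at the reactant end of the path at ωB97M-V/def2-TZVP//B3LYP-D3(BJ)/def2-SVP in the gas phase. Set against this climb, the blind forecast of 40.0 kcal/mol for the barrier in electronic energy above the minimum at the reactant end of the path at B3LYP-D3(BJ)/def2-SVP in the gas phase was 11.9 kcal/mol too high.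

Do the two breaking bonds go one after the other, or do they move as a pair? C11-C4 and C9-C1 are about equally far along at the transition state. A second measure dates each bond along the stretch. C11-C4 is half changed at 42% of the stretch of the path in which the bonds change, and C9-C1 is half changed at 43% of that stretch. The blind forecast that C11-C4 would change before C9-C1 along the path does not hold: along the path C11-C4 and C9-C1 change together.

The shape of the path remains: the forecast that the path would run in one stage holds: along the path the bonds change in one stage.

Beyond the transition state the same two bonds stay in view: 75% into the stretch of the path in which the bonds change, the electronic energy at B3LYP-D3(BJ)/def2-SVP in the gas phase stands at 17.2 kcal/mol above the minimum at the reactant end of the path; C11-C4 is 2.40 Å long (bond order 0.13), C9-C1 is 2.42 Å long (0.13). At 75% of that stretch the path is not yet at its end: the energy there lies 25.9 kcal/mol above the minimum at the product end of the path. The step as a whole has a reaction energy of -8.7 kcal/mol in electronic energy between the minima at the two ends of the path at B3LYP-D3(BJ)/def2-SVP in the gas phase.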